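On the left of `O=C1CC[N+:7](=[CH2:6])[N-:1]1.C[C:3](CO)=[CH2:5]>>C[C@@:3]1(CO)[N:1]2C(=O)CC[N:7]2[CH2:6][CH2:5]1`, N1 carries the formal negative charge and stands next to the ring carbonyl, while N7 carries the formal positive charge and the double bond to the methylene carbon C6. In the alkene, C3 bears a methyl and a hydroxymethyl group, and C5 is a methylene end. Two bonds form, C6-C5 and N1-C3, and C6-N7 and C5-C3 each drop to a single bond. The product as drawn has two five-membered rings that share a nitrogen-nitrogen bond.

The step drawn here, read from left to right, is a 1,3-dipolar cycloaddition of an azomethine imine to an alkene.

The forecaster reasoned that an alkene with no strongly activating group should give a barrier that is not low. It expected the hydroxyl to reach toward the ring carbonyl oxygen and to lower the barrier somewhat. A new quaternary carbon next to a nitrogen should cost some energy against this. For the reaction energy, the forecaster reasoned that two pi bonds, one of them a weak carbon-nitrogen pi bond, would be traded for two sigma bonds. It expected the loss of charge separation in the dipole to add to the energy released, and it expected the new quaternary carbon to offset part of that.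

How high is the climb? Unless something else is named, an energy here is an electronic energy at ωB97M-V/def2-TZVP on geometries from B3LYP-D3(BJ)/def2-SVP in the gas phase and a barrier is counted from the separated molecules. The calculation places the saddle point at a barrier of 3.7 kcal/mol at ωB97M-V/def2-TZVP//B3LYP-D3(BJ)/def2-SVP in the gas phase, in electronic energy, above the separated molecules. The blind forecast of 18.0 kcal/mol for the barrier in electronic energy above the separated molecules at ωB97M-V/def2-TZVP//B3LYP-D3(BJ)/def2-SVP in the gas phase came out 14.3 kcal/mol too high.

The same saddle point can be quoted in other kinds of energy. Next comes a barrier of 5.7 kcal/mol at ωB97M-V/def2-TZVP//B3LYP-D3(BJ)/def2-SVP in the gas phase, in electronic energy with zero-point energy, above the separated molecules. The enthalpy of activation is the enthalpy difference between the saddle point and the starting molecules, which includes vibrational and thermal energy and the pressure-volume term. That quantity appears as a barrier of 4.8 kcal/mol at ωB97M-V/def2-TZVP//B3LYP-D3(BJ)/def2-SVP in the gas phase, in enthalpy, above the separated molecules. The next kind of energy yields a barrier of 19.9 kcal/mol at ωB97M-V/def2-TZVP//B3LYP-D3(BJ)/def2-SVP in the gas phase, in free energy (harmonic, 1 atm), above the separated molecules. A different treatment of the low modes gives a barrier of 19.9 kcal/mol at ωB97M-V/def2-TZVP//B3LYP-D3(BJ)/def2-SVP in the gas phase, in free energy (low modes after Grimme, 1 atm), above the separated molecules. Moving to the other standard state leads to a barrier of 18.1 kcal/mol at ωB97M-V/def2-TZVP//B3LYP-D3(BJ)/def2-SVP in the gas phase, in free energy (harmonic, 1 M), above the separated molecules. The form that carries both the low-mode treatment and that standard state is a barrier of 18.0 kcal/mol at ωB97M-V/def2-TZVP//B3LYP-D3(BJ)/def2-SVP in the gas phase, in free energy (low modes after Grimme, 1 M), above the separated molecules.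

A second starting point is the complex of the two partners, the minimum at the reactant end of the path. Counted from the complex of the two partners the barrier in electronic energy at B3LYP-D3(BJ)/def2-SVP in the gas phase is 14.9 kcal/mol higher than counted from the separated molecules. Keep basis-set superposition in mind: with a double-zeta basis, partners that sit close use each other's basis functions, so the complex and the saddle point both come out a few kcal/mol too low relative to the separated molecules. In the calculation, the saddle point lies at a barrier of 15.2 kcal/mol at ωB97M-V/def2-TZVP//B3LYP-D3(BJ)/def2-SVP in the gas phase, in electronic energy, above the complex of the two partners. The matching free-energy figure is a barrier of 17.3 kcal/mol at ωB97M-V/def2-TZVP//B3LYP-D3(BJ)/def2-SVP in the gas phase, in free energy (low modes after Grimme, 1 M), above the complex of the two partners.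

Where does the step lead? The path closes with a reaction energy of -39.9 kcal/mol at ωB97M-V/def2-TZVP//B3LYP-D3(BJ)/def2-SVP in the gas phase, in electronic energy, between the minima at the two ends of the path. The same minima also yield a reaction energy of -36.2 kcal/mol at B3LYP-D3(BJ)/def2-SVP in the gas phase, in electronic energy, between the minima at the two ends of the path. The two sides come to a reaction energy of -51.7 kcal/mol at ωB97M-V/def2-TZVP//B3LYP-D3(BJ)/def2-SVP in the gas phase, in electronic energy, between the separate, relaxed molecules of the two sides. The blind forecast of -36.0 kcal/mol for the reaction energy in electronic energy between the separate, relaxed molecules of the two sides at ωB97M-V/def2-TZVP//B3LYP-D3(BJ)/def2-SVP in the gas phase came out 15.7 kcal/mol too high.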